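Start where nothing has changed yet. Two molecules lie side by side: methane, `[CH4:6]`, and the chain `O[C:9](=[C:1]=[NH:8])[C-:10]=[NH2+:7]`. In the chain, C10 carries a formal negative charge and is drawn with a double bond to N7, which carries the formal positive charge. C10 is joined to C9, the carbon with the hydroxyl group, and C9 is drawn with a double bond to C1, which in turn is drawn with a double bond to N8. The product is one molecule, `[H]/[N:8]=[CH:1]/[C:9](O)=[C:10](/[NH2:7])[CH3:6]`.

What has to happen between these two drawings? Methane gives up one hydrogen: C6-H6 breaks. That hydrogen ends on the cumulated carbon: C1-H6 forms. The methyl carbon ends on the charged carbon: C6-C10 forms. Within the chain, C10-N7 drops to a single bond, C9-C10 rises to a double bond, and C9-C1 drops to a single bond. The atoms C6, H6, C1, C9 and C10 make up a ring of five at the transition state, and C10-N7 lies outside that ring.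

A drawing says what changes and is silent on the rest. How much does it cost to open a bond of methane in this way? Where on the path does the top lie? Is there one stage or are there several? How far have the three bonds come at the top?

Any answer needs a measure of a bond, and here the bond orders are of Wiberg's kind, in the IAO basis and the charges are IAO charges. It also needs a convention for energy: what follows is electronic energy at B3LYP-D3(BJ)/def2-SVP in the gas phase wherever nothing else is named, with each barrier counted from the complex of the two partners.

Look at the reactant end of the stretch and ask where H6 and the methyl carbon stand with respect to the chain: at 3% of the stretch of the path in which the bonds change the electronic energy at B3LYP-D3(BJ)/def2-SVP in the gas phase is 26.4 kcal/mol above the complex of the two partners, with C6-C10 at 2.69 Å (bond order 0.03), C1-H6 at 1.83 Å (0.07), C6-H6 at 1.10 Å (0.90).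

The next thing to know is where the top is. According to the calculation, the transition state comes at 34% of the stretch of the path in which the bonds change. What does the molecule look like there? The optimised path shows that at 34% of the stretch of the path in which the bonds change the electronic energy at B3LYP-D3(BJ)/def2-SVP in the gas phase is 42.6 kcal/mol above the complex of the two partners, with C6-C10 at 2.52 Å (bond order 0.26), C1-H6 at 1.30 Å (0.49), C6-H6 at 1.39 Å (0.44). Measured on the bonds themselves, judged by how far the bond changes have come, the transition state is central.

Now the three bonds at that point, pair by pair. For the hydrogen and its two carbons, C6-H6 and C1-H6 are about equally far along at the transition state. For the hydrogen's new bond against the carbon-carbon bond, C1-H6 is further along than C6-C10 at the transition state. As for the number of stages, the path has a single stage.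

How high is the top, then? The path's own level yields a barrier in electronic energy above the complex of the two partners at B3LYP-D3(BJ)/def2-SVP in the gas phase that comes to 42.6 kcal/mol. A sceptic asks for a second opinion on the same geometry, and that comes out as a barrier in electronic energy above the complex of the two partners at ωB97M-V/def2-TZVP//B3LYP-D3(BJ)/def2-SVP in the gas phase that comes to 53.4 kcal/mol.

One look remains, beyond the top, at the distance between the methyl carbon and C10 and at what is left of the bond in methane: at 52% of the stretch of the path in which the bonds change the electronic energy at B3LYP-D3(BJ)/def2-SVP in the gas phase is 30.1 kcal/mol above the complex of the two partners, with C6-C10 at 2.45 Å (bond order 0.58), C1-H6 at 1.09 Å (0.86), C6-H6 at 1.89 Å (0.06).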